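Notes to self, straight from the drawing: `C[C:5]([O:7][CH2:9][C:6](c1ccc(C(F)(F)F)cc1)=[CH2:2])=[S:1]>>C[C:5](=[O:7])[S:1][CH2:2][C:6](c1ccc(C(F)(F)F)cc1)=[CH2:9]`. C5 carries a methyl group, and besides that only S1 and O7. C6 carries an aryl group, a benzene ring with a trifluoromethyl group para to the point of attachment. C9 and C2, on either side of C6, are plain methylene carbons. As drawn, from left to right, this step is a concerted [3,3] rearrangement of an O-allylic thiono compound to the S-allylic thiolo compound.

Now the same thing bond by bond. The reactant is a thiono ester: C5 is double-bonded to S1 and single-bonded to O7, and O7 is joined to the methylene carbon C9. C9 sits on C6, and C6 is double-bonded to the terminal methylene carbon C2. The three carbons C9, C6 and C2 make up the allylic unit, with the aryl group on its middle carbon. The product is a thioester: C5 is double-bonded to O7 and single-bonded to S1, S1 is joined to C2, and the carbon-carbon double bond now runs from C6 to C9.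

Read as a chain, the reactant has S1, C5, O7, C9, C6 and C2 in a row, with S1 and C2 as its two ends and O7-C9 as its middle bond. In the product the row runs O7, C5, S1, C2, C6, C9, and S1-C2 is the middle bond.

One bond forms and one breaks. S1-C2 forms, a new bond from sulfur to the alkene end of the allylic unit. O7-C9 breaks, and oxygen leaves the other end of that unit. The double bonds shift with them. C5-O7 rises to a double bond and S1-C5 drops to a single bond. C9-C6 rises to a double bond and C6-C2 drops to a single bond.

The methyl group stays on C5 and the aryl group stays on C6, with the trifluoromethyl group untouched. Reactant and product are isomers, and neither carries a formal charge. At the saddle point the reacting atoms form a ring of six atoms, a chair: they lie roughly as in the chair form of cyclohexane.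

At B3LYP-D3(BJ)/def2-SVP in the gas phase: electronic energies, counted from the minimum at the reactant end of the path; a bond's progress is the share made of its change in Wiberg bond order between the path's two ends. 29.0 kcal/mol up to the saddle point, -11.7 kcal/mol from end to end of the path. The saddle point in numbers: S1-C2 2.57 Å (bond order 0.31) and O7-C9 1.88 Å (bond order 0.44). On the mean the two forming and breaking bonds have come 41% of their way at the saddle point; the 205 steps of its class computed alike show a median of 42%, eight of ten between 40% and 44%: this step lies at the lower edge of that span, within a point of its end. Halved at the median of their reaction energies, -11.7 kcal/mol, these steps show a median of 41% at the saddle points of the more downhill half and of 43% in the other half: 2 points apart, the more downhill half the less far along, but step by step the tie is weak (a correlation of +0.47 between reaction energy and progress; under +0.50): in this class the two halves do not part clearly; this step is of the more downhill half. Beside two other classes computed alike, from the most downhill on, each with its median reaction energy and the median of how far the bonds have come at its saddle points: a diimide reduction of an alkyne, 76 steps: -89.2 kcal/mol, 16%; this step's class, 205 steps: -11.7 kcal/mol, 42%; a sulfoxide syn elimination, 70 steps: +1.4 kcal/mol, 50%. Over the steps of this step's class the bond in S1-C2's place is the further along at the saddle point in 0 of every 100, the one in O7-C9's place in 77; in 23 the two are level or no call can be made; for this step no call can be made. Within 2 points of the median of this step's class: there lie eight of ten or more of its steps, and so much a next step of the class has to allow for. At the more reliable ωB97M-V/def2-TZVP the median reaction energy for the sulfoxide syn elimination would be about +10 kcal/mol in place of +1.4 kcal/mol.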